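How does the step `Clc1ccc(/[N:7]=[CH:1]/[C:9]2=[C:2]([CH3:6])CCC2)cc1>>Clc1ccc([NH:7]/[CH:1]=[C:9]2/CCC[C:2]2=[CH2:6])cc1` run from one end of its path to the other, which bonds change in it, and how high is its barrier?

In the reactant, N7 carries a para-chlorophenyl group and is double-bonded to C1. C1 bears one hydrogen and is joined to C9. C9 is double-bonded to C2, and C2 carries the methyl carbon C6, which holds H6. The carbon-carbon double bond lies in a five-membered carbocycle. In the product, N7 bears the former H6 and the same aryl group, C1 is double-bonded to C9, and C6 is an exocyclic methylene on C2. As drawn, H6-C6 breaks and H6-N7 forms. C6-C2 rises to a double bond, C2-C9 drops to a single bond, C9-C1 rises to a double bond, and C1-N7 drops to a single bond.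

The step drawn here, read from left to right, is a [1,5] sigmatropic shift of hydrogen from a methyl group, cis to the imine carbon and facing the lone pair of nitrogen, to the nitrogen of a 1-azadiene, giving a dienamine.

The forecaster reasoned that a strong carbon-hydrogen bond would have to be largely broken while the hydrogen was shared between two atoms, and it expected a barrier set by that cost. It expected the product to lie above the reactant, with a conjugated imine traded for a dienamine with a less substituted exocyclic methylene. The forecaster inferred a late transition state with H6 closer to N7 than to C6 because the step should be uphill. It assumed that both bond changes were part of one cyclic electron reorganization, and it concluded that the two bonds would change together on a path through one transition state in one stage.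

Now to the path itself. Unless something else is named, an energy here is an electronic energy at B3LYP-D3(BJ)/def2-SVP in the gas phase and a barrier is counted from the minimum at the reactant end of the path. Bond orders are Wiberg bond orders in the IAO basis and charges are IAO charges.

The atoms to watch are H6, C6 and N7. At 23% of the stretch of the path in which the bonds change, the electronic energy at B3LYP-D3(BJ)/def2-SVP in the gas phase is 18.5 kcal/mol above the minimum at the reactant end of the path, with H6-N7 at 1.61 Å (bond order 0.16), H6-C6 at 1.16 Å (0.75).

Where does the transition state lie? 40% of the stretch of the path in which the bonds change lies before the transition state. The blind forecast that the transition state would be late does not hold: early or late is judged here by the bond orders: on average the two forming and breaking bonds have come 51% of their way at the transition state (early under 40%, late over 60%), which makes it central; the place on the way, in per cent of the stretch, is a second measure.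

Do H6-C6 and H6-N7 change together or one after the other? H6-C6 reaches half of its change at 38% of the stretch of the path in which the bonds change, and H6-N7 reaches half of its change at 40% of that stretch. H6-C6 and H6-N7 are about equally far along at the transition state. As for the sequence, the blind forecast that the two bonds would change together along the path is left without a verdict here.

How high is the barrier? The calculation has a barrier of 30.7 kcal/mol in electronic energy above the minimum at the reactant end of the path at ωB97M-V/def2-TZVP//B3LYP-D3(BJ)/def2-SVP in the gas phase. Beside it stands a barrier of 26.8 kcal/mol in electronic energy above the minimum at the reactant end of the path at B3LYP-D3(BJ)/def2-SVP in the gas phase. The blind forecast of 34.0 kcal/mol for the barrier in electronic energy above the minimum at the reactant end of the path at B3LYP-D3(BJ)/def2-SVP in the gas phase lies 7.2 kcal/mol over the calculated value.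

On the shape of the path, the blind forecast that the path would run in one stage holds: the path runs in one stage.

Then look at H6-N7 and H6-C6 again. At 98% of the stretch of the path in which the bonds change, the electronic energy at B3LYP-D3(BJ)/def2-SVP in the gas phase is 9.4 kcal/mol above the minimum at the reactant end of the path, with H6-N7 at 1.02 Å (bond order 0.83), H6-C6 at 1.96 Å (0.05). At 98% of that stretch the path is not yet at its end: the energy there lies 6.4 kcal/mol above the minimum at the product end of the path. The step has a reaction energy that comes to 3.0 kcal/mol in electronic energy between the minima at the two ends of the path at B3LYP-D3(BJ)/def2-SVP in the gas phase.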